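`O=[C:9]1[C@H:6]2[C@@H](Oc3ccccc3)C[C@H:7]([CH:4]=[CH:2]2)[O:5]1`

The lactone carbonyl carbon C9 is bonded to C6 and to the ring oxygen O5, and O5 is also bonded to C7. C6 carries the alkene carbon C2 and stands next to the ring carbon that bears the phenoxy group. C7 carries the alkene carbon C4 and stands next to a methylene group. The reaction as drawn is `O=[C:9]1[C@H:6]2[C@@H](Oc3ccccc3)C[C@H:7]([CH:4]=[CH:2]2)[O:5]1>>O=[C:9]=[O:5].c1ccc(O[C@H]2C[CH:7]=[CH:4][CH:2]=[CH:6]2)cc1`. The step drawn here, read from left to right, is a retro-Diels-Alder loss of carbon dioxide from the bicyclic adduct of a 2-pyrone and an alkene. Two bonds break, C6-C9 and C7-O5. C2-C4 drops to a single bond, C6-C2 and C4-C7 rise to double bonds, and O5-C9 rises to a double bond. Carbon dioxide leaves from the bridge that holds C9 and O5. The six-membered carbon ring of the drawn molecule remains as a conjugated diene that bears the phenoxy group.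

From the structures one would expect a single cyclic transition state with no intermediate. The forecaster judged that the stability of the extruded carbon dioxide should keep the barrier below those of retrograde cycloadditions that release ordinary alkenes. The forecaster reasoned that the two strong double bonds of carbon dioxide and the conjugated diene should outweigh the two lost sigma bonds. The reaction should then be downhill in electronic terms.

Energies are given in electronic energy at ωB97M-V/def2-TZVP//B3LYP-D3(BJ)/def2-SVP in the gas phase, unless something else is named, and a barrier is counted from the reactant at its lowest located minimum. The calculation gives a 38.8 kcal/mol barrier in electronic energy above the reactant at its lowest located minimum at ωB97M-V/def2-TZVP//B3LYP-D3(BJ)/def2-SVP in the gas phase. The blind forecast of 31.0 kcal/mol for the barrier in electronic energy above the reactant at its lowest located minimum at ωB97M-V/def2-TZVP//B3LYP-D3(BJ)/def2-SVP in the gas phase was 7.8 kcal/mol too low. The path itself offers a starting point too, and it gives a 38.8 kcal/mol barrier in electronic energy above the minimum at the reactant end of the path at ωB97M-V/def2-TZVP//B3LYP-D3(BJ)/def2-SVP in the gas phase.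

The next question is what other levels give on the same structures. With the saddle point and the minima on both sides kept as optimised at B3LYP-D3(BJ)/def2-SVP, the barrier in electronic energy above the reactant at its lowest located minimum in the gas phase comes to 31.9 kcal/mol at B3LYP-D3(BJ)/def2-SVP, 32.0 kcal/mol at B3LYP/6-31G(d), 31.4 kcal/mol at B3LYP-D3(BJ)/6-31G(d), 29.6 kcal/mol at B3LYP-D3(BJ)/def2-TZVP and 38.8 kcal/mol at ωB97M-V/def2-TZVP. Each shift below is counted against the level of the geometry. In electronic energy in the gas phase, the change from B3LYP-D3(BJ)/def2-SVP to B3LYP/6-31G(d)//B3LYP-D3(BJ)/def2-SVP moves the barrier, counted from the reactant at its lowest located minimum, by 0.1 kcal/mol, which counts as about the same. In electronic energy in the gas phase, the change from B3LYP-D3(BJ)/def2-SVP to B3LYP-D3(BJ)/6-31G(d)//B3LYP-D3(BJ)/def2-SVP moves the barrier, counted from the reactant at its lowest located minimum, by 0.5 kcal/mol, which counts as about the same. In electronic energy in the gas phase, the change from B3LYP-D3(BJ)/def2-SVP to B3LYP-D3(BJ)/def2-TZVP//B3LYP-D3(BJ)/def2-SVP lowers the barrier, counted from the reactant at its lowest located minimum, by 2.3 kcal/mol.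

A surrounding medium enters last, with two continuum models for each of two media. Going from the gas phase to a conductor-like polarizable continuum model of acetonitrile at B3LYP-D3(BJ)/def2-SVP, in electronic energy, lowers the barrier, counted from the reactant at its lowest located minimum, by 2.3 kcal/mol. Going from the gas phase to the SMD (solvation model based on density) continuum model of acetonitrile at B3LYP-D3(BJ)/def2-SVP, in electronic energy, lowers the barrier, counted from the reactant at its lowest located minimum, by 1.9 kcal/mol. Going from the gas phase to a conductor-like polarizable continuum model of toluene at B3LYP-D3(BJ)/def2-SVP, in electronic energy, lowers the barrier, counted from the reactant at its lowest located minimum, by 1.1 kcal/mol. Going from the gas phase to the SMD (solvation model based on density) continuum model of toluene at B3LYP-D3(BJ)/def2-SVP, in electronic energy, moves the barrier, counted from the reactant at its lowest located minimum, by 0.8 kcal/mol, which counts as about the same.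

The step leads on to carbon dioxide and the diene. The path shows a reaction energy in electronic energy between the minima at the two ends of the path at B3LYP-D3(BJ)/def2-SVP in the gas phase that comes to -9.4 kcal/mol. It also shows a reaction energy in electronic energy between the minima at the two ends of the path at ωB97M-V/def2-TZVP//B3LYP-D3(BJ)/def2-SVP in the gas phase that comes to -6.0 kcal/mol. The reaction has a reaction energy in electronic energy between the separate, relaxed molecules of the two sides at ωB97M-V/def2-TZVP//B3LYP-D3(BJ)/def2-SVP in the gas phase that comes to -1.9 kcal/mol. For the reaction energy, the blind forecast of -12.0 kcal/mol for the reaction energy in electronic energy between the separate, relaxed molecules of the two sides at ωB97M-V/def2-TZVP//B3LYP-D3(BJ)/def2-SVP in the gas phase was 10.1 kcal/mol too low.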